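`CC(C)C[N+:5](=[CH2:8])[CH-:6]/[CH:1]=[CH:3]\[CH3:7]`

You have one bond to make, H7-C8, and one to break, H7-C7, in this reaction: `CC(C)C[N+:5](=[CH2:8])[CH-:6]/[CH:1]=[CH:3]\[CH3:7]>>CC(C)C[N:5]([CH3:8])/[CH:6]=[CH:1]\[CH:3]=[CH2:7]`. As drawn, from left to right, this step is a [1,6] shift of hydrogen from a methyl group, cis to the dipole on the far carbon of the vinyl group, to the methylene end of a vinyl azomethine ylide, giving an N-methyl-1-aminodiene.

What is the reactant? It is neutral overall, with a positive formal charge on N5 and a negative formal charge on C6. N5 carries three groups: C8 by a double bond, C6 by a single bond, and an isobutyl group. C6 is singly bonded to C1, C1 is doubly bonded to C3, and C3 bears C7, a methyl carbon with three hydrogens, H7 among them.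

What is the product? It is the aminodiene, with no formal charges. N5 has three single bonds, to the methyl carbon C8, to the isobutyl group and to C6. Across the double bond between C6 and C1, N5 and C3 stand cis as drawn.

What happens at the reacting atoms? H7 passes from C7 to C8. C8 carries two hydrogens in the reactant and three in the product; C7 carries three in the reactant and two in the product.

Which other bonds change in the drawing? N5-C8 drops to a single bond, and C3-C1 drops to a single bond. C1-C6 rises to a double bond, and C7-C3 rises to a double bond.

A reaction energy is the difference between the reactant and the product, each at its lowest located minimum; electronic energies in the gas phase are used throughout; one set of geometries, optimised at B3LYP-D3(BJ)/def2-SVP, serves both levels. This step's reaction energy reads -22.0 kcal/mol at B3LYP-D3(BJ)/def2-SVP and -25.3 kcal/mol at ωB97M-V/def2-TZVP: the reaction energy shifts by -3.3 kcal/mol. For this class (127 counted steps), the shift has its median at -4.5 kcal/mol; -5.7 kcal/mol to -3.3 kcal/mol holds eight of ten; this step is not among those counted; it lies at the upper end of that span. As to a further step of the class, the reaction energy at ωB97M-V/def2-TZVP is estimated as the one at B3LYP-D3(BJ)/def2-SVP less 4.5 kcal/mol; 1.2 kcal/mol is the margin (how far that span reaches from its median); what the margin covers is the shift's spread among the counted steps, not the error of either level. This step by the rule: -22.0 kcal/mol less 4.5 kcal/mol comes to -26.5 kcal/mol; the value computed at ωB97M-V/def2-TZVP is -25.3 kcal/mol, 1.2 kcal/mol away, inside the margin; without the median shift the two values lie 3.3 kcal/mol apart.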